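Start with what you can read off the drawing: `COc1ccc([C:2]2=[CH:4][C@@H:1](C)[C:3](=[O:8])[CH2:5]2)cc1>>COc1ccc([C:2](/[CH:4]=[CH:1]\C)=[CH2:5])cc1.[C-:3]#[O+:8]`. On the left you have a five-membered ring ketone. C3 carries the carbonyl oxygen O8, and its two ring neighbours differ: C1 bears a methyl group, while C5 is a bare methylene. C5 is joined to C2, which bears the methoxyphenyl group and is double-bonded to C4. C4 in turn is joined to C1. Now read the right-hand side. The four carbons C5, C2, C4 and C1 stand in an open chain with two double bonds, the methoxyphenyl group still sits on C2, and the methyl group still sits on C1. C3 and O8 have left as a separate molecule.

Which bonds have to change, then? C1-C3 breaks and C5-C3 breaks. C1-C4 rises to a double bond, C2-C5 rises to a double bond, C3-O8 rises to a triple bond, and C4-C2 drops to a single bond. No pair of atoms gets a new bond. The step drawn here, read from left to right, is a cheletropic loss of carbon monoxide from a cyclic ketone to a diene.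

What would you expect from these structures alone? The forecaster reasoned that both ring bonds to C3 would have to weaken considerably before the diene and the leaving fragment developed. It expected that cost to fix the height of the barrier. It expected conjugation with the methoxyphenyl group to take a little off that height. What about the two bonds to C3? The forecaster expected C1-C3 to stretch earlier than C5-C3. It argued that the more substituted C1 would let go more easily than the bare methylene C5. It thought that the methyl group would weaken C1-C3. It thought that C1 would be helped by its link through C4 to the aryl-bearing C2. The forecaster expected one concerted event through a single transition state, with no intermediate and no second phase. The forecaster reasoned that both bonds would have to stretch considerably before the diene could be established, so the transition state should lie in the central part of the path.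

Now follow the atoms along the path. Unless something else is named, an energy here is an electronic energy at B3LYP-D3(BJ)/def2-SVP in the gas phase, and a barrier is counted from the minimum at the reactant end of the path. Bond orders are Wiberg bond orders in the IAO basis. Keep your eye on C1-C3 and C5-C3, the two bonds to C3. At 24% of the stretch of the path in which the bonds change the electronic energy at B3LYP-D3(BJ)/def2-SVP in the gas phase is 40.0 kcal/mol above the minimum at the reactant end of the path, with C1-C3 at 1.82 Å (bond order 0.76), C5-C3 at 1.84 Å (0.76).

Where does the transition state lie on that stretch? The transition state comes at 54% of the stretch of the path in which the bonds change. The blind forecast that the transition state would be central does not hold: judged by how far the bond changes have come, the transition state is late. How many stages does the path have? The forecast that the path would run in one stage holds: the path has a single stage.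

How high is the saddle point? The climb comes out as a barrier in electronic energy above the minimum at the reactant end of the path at B3LYP-D3(BJ)/def2-SVP in the gas phase that comes to 58.1 kcal/mol. Beside it stands a barrier in electronic energy above the minimum at the reactant end of the path at ωB97M-V/def2-TZVP//B3LYP-D3(BJ)/def2-SVP in the gas phase that comes to 60.7 kcal/mol. On the height, the blind forecast of 47.0 kcal/mol for the barrier in electronic energy above the minimum at the reactant end of the path at B3LYP-D3(BJ)/def2-SVP in the gas phase lies 11.1 kcal/mol under the calculated value.

Do the two bonds to C3 change one after the other? C1-C3 reaches half of its change at 47% of the stretch of the path in which the bonds change, and C5-C3 reaches half of its change at 47% of that stretch. C1-C3 and C5-C3 are about equally far along at the transition state. Now the sequence. The blind forecast that C1-C3 would change before C5-C3 along the path does not hold: along the path C5-C3 and C1-C3 change together.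

Go on to the close of the stretch and read the two lengths again. At 100% of the stretch of the path in which the bonds change the electronic energy at B3LYP-D3(BJ)/def2-SVP in the gas phase is 42.6 kcal/mol above the minimum at the reactant end of the path, with C1-C3 at 2.65 Å (bond order 0.05), C5-C3 at 2.64 Å (0.06). The point at 100% of that stretch is not the path's end: its energy stands 10.5 kcal/mol above the minimum at the product end of the path. The calculation gives a 32.1 kcal/mol reaction energy in electronic energy between the minima at the two ends of the path at B3LYP-D3(BJ)/def2-SVP in the gas phase. On the same geometries the more reliable ωB97M-V/def2-TZVP gives this step a reaction energy of +27.2 kcal/mol.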